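In `C=N[C:8](=[CH2:7])[C:6](C)(N)[OH:4]` the carbon C6 carries four different neighbours: a methyl group, an amino group, the hydroxyl oxygen O4 and the carbon C8. C8 in turn bears the terminal methylene C7 through a double bond, and it is bonded to the nitrogen of an imine group. The hydroxyl group and the methylene end are thus both one atom away from the C6 to C8 link.

Which bonds must change to reach `C=N[C:8]1([OH:4])[CH2:7][C:6]1(C)N`? The bond C6-O4 breaks. The bond C8-O4 forms, so the hydroxyl group moves to the neighbouring carbon. The bond C6-C7 forms, and a ring of three carbon atoms closes. C8-C7 drops to a single bond. At the saddle point the reacting atoms C6, O4, C8 and C7 make up a ring of four atoms.

What would one expect from the structures alone? The forecaster reasoned that the lone pair of the amino nitrogen would help C6 to let go of the oxygen. It thought that the imine nitrogen would make C8 attractive to the departing hydroxyl group, so the oxygen should cross over while still partly attached to C6. The closure between C7 and C6 was expected to come afterwards, once the oxygen had largely moved. The forecaster pictured a path in two stages over one saddle point, an oxygen shift and then a ring closure. It expected a costly climb, since a bond to oxygen would be given up while a three-membered ring would be built. The forecaster argued that the product would not be clearly more stable than the reactant, and it concluded that the transition state should be late.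

Two conventions are needed for the walk along the path. For the energies, energies are given in electronic energy at B3LYP-D3(BJ)/def2-SVP in the gas phase, unless something else is named, and a barrier is counted from the minimum at the reactant end of the path. For the bonds, charges are IAO charges and bond orders are Wiberg bond orders in the IAO basis.

Where do the atoms stand at the start of the stretch? The thing to look at is the hydroxyl oxygen between its old carbon and its new one: 1% into the stretch of the path in which the bonds change, the electronic energy at B3LYP-D3(BJ)/def2-SVP in the gas phase stands at 15.2 kcal/mol above the minimum at the reactant end of the path; C6-C7 is 2.52 Å long (bond order 0.01), C8-O4 is 2.22 Å long (0.04), C6-O4 is 1.60 Å long (0.78).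

How high is the top? At the saddle point the calculation finds a barrier of 58.3 kcal/mol in electronic energy above the minimum at the reactant end of the path at B3LYP-D3(BJ)/def2-SVP in the gas phase. A second functional on the same geometry yields a barrier of 60.9 kcal/mol in electronic energy above the minimum at the reactant end of the path at ωB97M-V/def2-TZVP//B3LYP-D3(BJ)/def2-SVP in the gas phase. Set against that first height, the blind forecast of 48.0 kcal/mol for the barrier in electronic energy above the minimum at the reactant end of the path at B3LYP-D3(BJ)/def2-SVP in the gas phase was 10.3 kcal/mol too low.

Where on the path does this top lie? The transition state comes at 49% of the stretch of the path in which the bonds change. The blind forecast that the transition state would be late does not hold: judged by how far the bond changes have come, the transition state is central.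

What remains to be looked at beyond the top is the distance between the methylene carbon and C6, beside the oxygen at its new carbon: 76% into the stretch of the path in which the bonds change, the electronic energy at B3LYP-D3(BJ)/def2-SVP in the gas phase stands at 44.5 kcal/mol above the minimum at the reactant end of the path; C6-C7 is 2.15 Å long (bond order 0.55), C8-O4 is 1.43 Å long (0.89), C6-O4 is 2.43 Å long (0.05).

In which sequence do the three bonds change? For the oxygen's two bonds, along the path C6-O4 changes before C8-O4. As to the ring closure, the blind forecast that C8-O4 would change before C6-C7 along the path holds: along the path C6-C7 lags behind C8-O4.

Does that sequence split the path into separate parts? The forecast that the path would run in two stages does not hold: along the path the bonds change in one stage.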